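Start with the groups on the reacting atoms, and keep the drawing in front of you: `FC(F)(F)c1ccc([N:8]=[N+:7]=[N-:5])cc1.COC(=O)[CH:9]=[CH2:2]>>COC(=O)[C@@H:9]1[N:8](c2ccc(C(F)(F)F)cc2)[N:7]=[N:5][CH2:2]1`. What sits on the azide? N8 carries an aromatic ring, and that ring bears a trifluoromethyl group at the position para to N8. N7 is the middle nitrogen of the chain, with a formal positive charge, and N5 is the end nitrogen, with a formal negative charge and no substituent. And what sits on the alkene? C9 carries a methyl ester group and one hydrogen, and C2 is a methylene end with two hydrogens. The step drawn here, read from left to right, is a 1,3-dipolar cycloaddition of an azide to an alkene.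

Which atoms meet? Read the labels across the arrow. N8, the nitrogen with the aromatic ring, ends up bonded to C9, the carbon with the ester group. N5, the end nitrogen, ends up bonded to C2, the methylene carbon. Two bonds form, then: the new bond N8-C9 and the new bond N5-C2. What becomes of the double bonds drawn between these atoms and their neighbours? C9-C2 drops to a single bond, and N8-N7 drops to a single bond.

What is new in the product? It has a five-membered ring of three nitrogens and two carbons, and it has no formal charges. The aromatic ring is still on N8, C9 bears the ester group and one hydrogen and is now a stereocentre, and C2 is a methylene group of the ring.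

Gas phase, electronic energies, barriers from the separated molecules; the geometries come from B3LYP-D3(BJ)/def2-SVP. This step's barrier is 9.2 kcal/mol at B3LYP-D3(BJ)/def2-SVP and 15.7 kcal/mol at ωB97M-V/def2-TZVP: it moves by +6.5 kcal/mol. Eight of ten of the 443 steps of its class computed alike show a move between +5.4 kcal/mol and +7.2 kcal/mol, with a median of +6.3 kcal/mol: this step lies inside that span. The barrier at B3LYP-D3(BJ)/def2-SVP with the class's median added came within 0.9 kcal/mol of the barrier at ωB97M-V/def2-TZVP in eight of ten or more of these steps: allow for as much on a next step of the class. For this step the sum is 15.5 kcal/mol and the barrier at ωB97M-V/def2-TZVP 15.7 kcal/mol: 0.2 kcal/mol apart, within the allowance.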